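`C=C[C:5]#[N+:1][O-:9].CS[CH:6]=[CH2:2]>>C=C[C:5]1=[N:1][O:9][C@@H:6](SC)[CH2:2]1`

`CC[C:5]#[N+:1][O-:9].CS[CH:6]=[CH2:2]>>CC[C:5]1=[N:1][O:9][C@@H:6](SC)[CH2:2]1`

As drawn, from left to right, either reaction is a 1,3-dipolar cycloaddition of a nitrile oxide to an alkene.

Notes to self: the alkene is the same in both, methyl vinyl sulfide, with C2 as its methylene end and C6 as the carbon carrying the methylthio group. The nitrile oxide core is the same too: C5 is triple-bonded to N1, and N1 carries O9, with a formal plus charge on N1 and a formal minus charge on O9. Two bonds form in both reactions, C5-C2 and O9-C6. No bond breaks outright. C2-C6 drops to a single bond, and C5-N1 is drawn as a double bond in the product. The one change is the group on C5: a vinyl group in the vinyl member, an ethyl group in the ethyl member. C5 is a reacting atom, one that gains a bond. Both products are five-membered rings of C5, N1, O9, C6 and C2, with the methylthio group on C6 and the varied group on C5.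

One set of geometries, from B3LYP-D3(BJ)/def2-SVP, serves both levels; for either member a barrier is the height above the separated molecules; gaps of 1.0 kcal/mol or less are left uncalled; every barrier below is an electronic energy in the gas phase.

At B3LYP-D3(BJ)/def2-SVP the calculation gives 4.9 kcal/mol for the vinyl member and 5.9 kcal/mol for the ethyl member; at 1.0 kcal/mol apart the two are too close to call.

At B3LYP-D3(BJ)/def2-TZVP, the vinyl member has a barrier of 7.3 kcal/mol and the ethyl member one of 8.4 kcal/mol; the gap is 1.1 kcal/mol, and the lower barrier is the vinyl member's.

With the change of level the vinyl member's barrier moves by +2.4 kcal/mol and the ethyl member's by +2.5 kcal/mol; the gap, the ethyl member's barrier less the vinyl member's, goes from +1.0 kcal/mol to +1.1 kcal/mol: a move of 0.1 kcal/mol.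

Taking the counted pairs of the class together, 781 pairs of 884 reactions, 2.8 kcal/mol is the median size of a barrier's move and 0.3 kcal/mol that of a gap's; eight of ten gaps move by 0.7 kcal/mol or less; of the 445 pairs whose gap is called at B3LYP-D3(BJ)/def2-SVP, the order is kept at B3LYP-D3(BJ)/def2-TZVP by 378, turned round by none and too close to call for 67; this pair is among those counted.

For a further pair of this class, the estimate of the gap at B3LYP-D3(BJ)/def2-TZVP is the gap at B3LYP-D3(BJ)/def2-SVP, to within 0.7 kcal/mol in eight cases of ten; against a gap's 0.3 kcal/mol, a barrier's own median move is 2.8 kcal/mol: twice as much or more; how true either level is lies outside these numbers.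

For this pair the gap's move is 0.1 kcal/mol: within the 0.7 kcal/mol of eight in ten; at B3LYP-D3(BJ)/def2-SVP the two are too close to call; at B3LYP-D3(BJ)/def2-TZVP the vinyl member has the lower barrier.

How often such an estimate holds was counted on some computed cases of the class; for further cases it may hold less often.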